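You asked what it costs to spin the dimethylamino end of this structure: `FC(F)(F)c1ccncc1[C@H:4](c1ccnc2ccccc12)[O:7][C:6]([N:2]([CH3:1])[CH3:5])=[O:3]` Start at the trifluoromethyl group on the pyridine ring. The ring carbon beside it carries C4, which also holds a quinoline and O7. From O7 the chain passes to C6, which bears the carbonyl oxygen O3 and ends at N2, with its methyl groups C1 and C5. The moving part is C6-N2, the last link of that walk. No bond forms or breaks: this is a turn about the carbon-nitrogen bond in a carbamate. At the start C1 stands on the side of O3, and at the end C5 does. The source of both geometries and energies is OrbMol v2 (a neural network potential).

A forecaster, shown only the drawing and the motion, reasoned that the lone pair on N2 spilled into the carbonyl and gave C6-N2 partial double-bond character, and that turning the dimethylamino group would break this overlap, with N2 going pyramidal at the top to win some energy back. Since C1 and C5 simply swapped places, the forecaster pictured an almost symmetric profile with little net energy change. A carbamate was placed below a simple dimethyl amide, because O7 also donates into the carbonyl and competes with the nitrogen. The forecaster then noticed that C4, carrying the trifluoromethyl pyridine and the quinoline, was strongly electron-poor; it drew density from O7 and left C6 more demanding of the nitrogen, which pushed the barrier slightly above that of an ordinary alkyl carbamate. The aryl groups sat away from the dimethylamino end and were judged to add little strain to either form. With nothing around the isolated molecule to stabilise the more polar starting form, the barrier was trimmed a little. Finally the forecaster pictured the axis stretching once the overlap was gone and the nitrogen had puckered, and settled on a figure for each.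

The zero is the starting form, with gas-phase electronic energy. The turn costs a climb of 14.8 kcal/mol to the saddle point. The barrier rests on one starting conformer. For the barrier the forecast stood at 16.0 kcal/mol, 1.2 kcal/mol too high. The end minus the start is 0.0 kcal/mol, too little to call one the lower. At the transition state C6-N2 is 1.42 Å; it is 1.35 Å at the start and 1.35 Å at the end. The guess for the axis at the transition state, 1.43 Å, lay 0.01 Å too long.

Now read the top of the climb from the nitrogen outward. The angle sum at N2 reads about 330° in the transition structure, against 358° at the start and 359° at the end. At the saddle point the torsion angle O3-C6-N2-C5 comes to 62°; it is about 175° at the start and about -5° at the end. The dihedral angle O3-C6-N2-C1 goes from about 10° at the start to -61° in the transition state and to about -175° at the end. At the saddle point C1 and C5 straddle the carbonyl plane and lean toward O3. Just one of the two ways over the top was followed. Look also at the link on the far side of C6. C6-O7 comes to 1.34 Å at the saddle, against 1.36 Å at the start and 1.36 Å at the end. At the transition state the departure from flat about C6-O7 comes to about 5°; it is about 0° at the start and about 5° at the end. The potential imitates ωB97M-V with def2-TZVPD.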